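In this step, `[Pd+:3]([c:6]1c2CCc2c2c(n1)nc(N)c(c2)C(N)=O)(<-[P:1](C(C)(C)C)(c1c(-c2ccccc2)cccc1)C(C)(C)C)<-[OH:5][B-:2](O)([c:4]1ccc(F)cc1)O>>[Pd:3](<-[OH:5][B:2](O)O)(<-[P:1](c1ccccc1-c1ccccc1)(C(C)(C)C)C(C)(C)C)([c:4]1ccc(cc1)F)[c:6]1nc2nc(N)c(C(=O)N)cc2c2CCc12`, Pd3-C4 forms and C4-B2 breaks. What happens here is a transmetalation from boron to palladium. Palladium carries the fused heteroaryl through C6, the phosphine, and the borate through its hydroxyl O5. The phosphine is biphenylyl di-tert-butylphosphine, bound through P1. Energies and structures come from OrbMol v2, which is a neural network potential. Boron holds the fluoroaryl ring through C4, along with its hydroxyl oxygens. At the start C4 is bound to B2 and already reaches the fourth site on Pd3. This is a single step of the cycle, from a complex treated as formed.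

The forecaster read a cationic square-planar palladium, with the phosphine opposite C4 and the heteroaryl carbon C6 opposite the bridging O5. The tether through O5 already held C4 by the metal in a tight ring of Pd3, O5, B2 and C4, and the forecaster judged that little reorganisation was needed beyond the aryl ring sliding into a true sigma bond while boron relaxed from tetrahedral to planar. An electron-rich borate met a strongly electrophilic metal, which pointed to a modest barrier, held up by ring strain and by C4 having to enter the site opposite a strongly donating phosphine. The forecaster placed the saddle point early to central, with the palladium-carbon distance already near bonding and the carbon-boron bond only partly stretched. The neutral product removed the charge separation of the zwitterionic start, and the forecaster weighed a strong palladium-aryl bond against the lost carbon-boron bond and a weaker oxygen donor, calling the step clearly downhill.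

Here is what came back. Energies are gas-phase electronic energy, counted from the starting form. The step needs a climb of 10.8 kcal/mol to the saddle point. One starting conformer stands behind the barrier. The forecast of 10.0 kcal/mol for the barrier turned out 0.8 kcal/mol too low. The second minimum sits 11.3 kcal/mol below the first. The profile also gives 22.1 kcal/mol for the reverse step. For end minus start the guess stood at -13.0 kcal/mol, 1.7 kcal/mol too low. The potential aims to copy ωB97M-V with def2-TZVPD. At the saddle point C4 stands opposite P1, and O5 opposite C6. At the saddle point the angle P1-Pd3-C4 is 174°, in the form it reaches 172°. Pd3-C4 moves from 2.35 Å in the form it leaves to 2.13 Å in the transition state and to 2.03 Å in the form it reaches. The guess of 2.22 Å for the forming bond at the saddle point came out 0.09 Å too long. C4-B2 runs from 1.65 Å in the form it leaves to 2.01 Å in the transition structure. The guess of 1.90 Å for the breaking bond at the transition state came out 0.11 Å too short. The sum of the three oxygen-boron-oxygen angles at B2 is 329° in the form it leaves, 344° at the saddle and 360° in the form it reaches. Pd3-O5 passes from 2.14 Å in the form it leaves to 2.18 Å at the saddle. Pd3-P1 is 2.30 Å in the form it leaves, 2.36 Å at the saddle and 2.48 Å in the form it reaches. Pd3-C6 keeps the value 1.96 Å from start to end.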